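`COC(=O)[C:6]1=[C:7](c2ccc(C#N)cc2)[CH2:5][N:8]=[N:1][CH2:2]1`

In the reactant as drawn, two groups sit on neighbouring ring carbons: C6 carries a methyl ester group through its carbonyl carbon, and C7 carries a phenyl ring with a cyano group para to the point of attachment. The reaction as drawn is `COC(=O)[C:6]1=[C:7](c2ccc(C#N)cc2)[CH2:5][N:8]=[N:1][CH2:2]1>>COC(=O)[C:6]([C:7](c1ccc(C#N)cc1)=[CH2:5])=[CH2:2].[N:8]#[N:1]`. The step drawn here, read from left to right, is a retro-Diels-Alder loss of dinitrogen from a 3,6-dihydropyridazine to a diene.

The reactant `COC(=O)[C:6]1=[C:7](c2ccc(C#N)cc2)[CH2:5][N:8]=[N:1][CH2:2]1` is a six-membered ring of four carbons and two nitrogens, linked in the sequence C2, N1, N8, C5, C7, C6. One carbon-carbon double bond joins C6 and C7, and a nitrogen-nitrogen double bond joins N1 and N8. C2 and C5 are methylene carbons, each bearing two hydrogens: C2 is bonded to N1 and C6, and C5 is bonded to N8 and C7. The ester group thus stands on the carbon next to C2, and the aryl group on the carbon next to C5. Neither nitrogen bears anything beyond its ring bonds.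

Two bonds break, C5-N8 and C2-N1, and the two nitrogens leave the ring as one molecule. N1-N8 rises to a triple bond, which gives `N#N`. C5-C7 and C6-C2 each rise to a double bond, and C7-C6 drops to a single bond. None of the bonds within the ester or the aryl group stands among the changes. The diene `[CH2:2]=[C:6]([C:7](=[CH2:5])c1ccc(C#N)cc1)C(=O)OC` is an open chain of four carbons with C2 and C5 as its methylene ends, C6 bearing the ester group and C7 the aryl group.

Barriers from the reactant at its lowest located minimum, in electronic energy, in the gas phase, on geometries optimised at B3LYP-D3(BJ)/def2-SVP. This step's barrier is 11.6 kcal/mol at M06-2X/def2-TZVP and 12.7 kcal/mol at ωB97M-V/def2-TZVP: it moves by +1.1 kcal/mol. For that change the class's median is +1.1 kcal/mol over 326 steps computed alike; eight of ten lie between +0.9 kcal/mol and +1.5 kcal/mol; this step lies inside that span. For a next step of this class computed alike: add the class's median to the barrier at M06-2X/def2-TZVP and allow for 0.4 kcal/mol: so near the sum came to the barrier at ωB97M-V/def2-TZVP in eight of ten or more of these steps. For this step the sum is 12.7 kcal/mol and the barrier at ωB97M-V/def2-TZVP 12.7 kcal/mol: 0.0 kcal/mol apart, within the allowance.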